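`[H]/[N:8]=[C:9](/[CH:5]=[C:7](N)N)[NH:4]C`

On C9 stand the methylamino nitrogen N4 and the imine nitrogen N8, which bears one hydrogen, and on C7 stand two amino groups; between these two carbons lies C5, which bears one hydrogen, in the reaction as drawn, `[H]/[N:8]=[C:9](/[CH:5]=[C:7](N)N)[NH:4]C>>C[NH:4][C:7](N)(N)[CH:5]=[C:9]=[NH:8]`. What changes in this step is this: a carbon-nitrogen bond forms, a carbon-nitrogen bond breaks, a carbon-carbon single bond becomes a double bond and a carbon-carbon double bond becomes a single bond; the class of this step holds steps that start from one molecule, taken from two public data sets and computed anew, that share one pattern of such changes with it. For the class it counts which bonds change and which of them share an atom, nothing else in the molecule; no member has more than 9 non-hydrogen atoms. The reactant is a single open-chain molecule: C9 is the central carbon of an amidine, and C5 and C7 form a carbon-carbon double bond that ends in two amino groups. The new bond N4-C7 forms and N4-C9 breaks, which places the methylamino group on the other end of the three-carbon chain C9, C5, C7. C7-C5 drops to a single bond, and C9-C5 rises to a double bond. At the saddle point N4, C7, C5 and C9 form a four-membered ring, and N8 lies outside it. The product is a ketenimine: C7 is now a saturated carbon that bears three nitrogens, those of the methylamino group and the two amino groups, and C9 bears double bonds to C5 and N8 and no further group. In this class one molecule passes through the saddle point; its barriers here are measured from the minimum at the reactant end of the path, at B3LYP-D3(BJ)/def2-SVP, gas phase, on that level's own geometries and harmonic frequencies. No vibration is ever at rest; what all of them keep at absolute zero is the zero-point energy, and its change enters the barrier. A correction of -3.0 kcal/mol leads from this step's barrier of 54.6 kcal/mol in electronic energy to 51.6 kcal/mol with zero-point energy. 165 steps of the class are counted: their median correction is -1.8 kcal/mol, and four of five run from -2.9 kcal/mol to -1.1 kcal/mol; this step's correction lies under that range. For a further step of the class: its electronic barrier less 1.8 kcal/mol, margin 1.1 kcal/mol: enough in at least four of five counted steps. Applied here the rule yields 52.8 kcal/mol, the calculation 51.6 kcal/mol; that leaves 1.2 kcal/mol, which is outside the margin.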